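`[H]/N=[C:7]1/[N:9]=[C:6](OC)C[O:8]1`

Four atoms, C6, N9, C7 and O8, make up the ring of reacting atoms at the saddle point of this step: `[H]/N=[C:7]1/[N:9]=[C:6](OC)C[O:8]1>>CO[C:6]1([N:9]=[C:7]=N)C[O:8]1`.

What changes in this step is this: a carbon-oxygen bond forms, a carbon-oxygen bond breaks, a carbon-nitrogen single bond becomes a double bond and a carbon-nitrogen double bond becomes a single bond; the class of this step holds steps that start from one molecule, taken from a public data set and computed anew, that share one pattern of such changes with it. In the steps of one class the same bonds change and the same ones share an atom; the members have at most 9 non-hydrogen atoms.

The reactant is a five-membered ring; running round it from C7, the atoms are N9, C6, a methylene carbon and O8. C7 stands between N9 and O8 and carries, outside the ring, a double bond to a nitrogen that bears one hydrogen. N9 bears no hydrogen and is joined to C7 by a single bond and to C6 by a double bond. C6 carries a methoxy group and is also bonded to the methylene carbon. O8 is an ether oxygen, singly bonded to the methylene carbon and to C7.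

Two of the changes concern O8: C6-O8 forms and C7-O8 breaks. The other two concern N9: C6-N9 drops to a single bond and C7-N9 rises to a double bond.

The product holds a new three-membered ring, an epoxide of C6, O8 and the methylene carbon. C6 now bears four single bonds, to the methoxy oxygen, O8, the methylene carbon and N9. C7 now bears its two nitrogens, each by a double bond, and this carbodiimide chain is attached to C6 through N9.

B3LYP-D3(BJ)/def2-SVP for energies, geometries and harmonic frequencies alike, an ideal gas at 298.15 K and 1 atm; in this class one molecule passes through the saddle point, and barriers count from the minimum at the reactant end of the path. A free energy of activation holds more than the electronic barrier: the changes in zero-point energy and thermal enthalpy, and the entropy change times minus the temperature. A correction of -3.8 kcal/mol leads from this step's barrier of 60.6 kcal/mol in electronic energy to 56.8 kcal/mol in free energy. The entropy term alone comes to -1.0 kcal/mol: a single molecule keeps its translation and nearly all its rotation on the way to the saddle point. Among 66 steps of this class the correction runs from -2.9 kcal/mol to -0.5 kcal/mol in four cases of five, with -1.5 kcal/mol as its median; the step told here lies under that range. To estimate a further step of this class, take 1.5 kcal/mol off its electronic barrier and expect to be within 1.4 kcal/mol, as for at least four in five counted steps. Here: 59.1 kcal/mol with the median correction, 56.8 kcal/mol by the calculation: 2.3 kcal/mol apart, outside the margin.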